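The forecaster thought at once of a five-membered ring closing from two partners. I lay the structures out for myself. The reactants are `N[CH:4]=[CH2:6]` and `[NH2+]=[C-:5][N:2]=[C:8]=O`. The product is `N[C:5]1=[N:2][C:8](=O)[CH2:6][CH:4]1N`. Reading the drawings, C4-C5 forms and C6-C8 forms. That closes a ring in the product. C4-C6, N2-C8 and the bond from C5 to its NH2 group each drop to a single bond, and C5-N2 rises to a double bond. The reacting atoms are C5, N2, C8, C6 and C4.

Now the reasoning from the structures alone. The forecaster reasoned that the amino group on C4 pushes electron density onto C6. It reasoned that C8 would be the most electrophilic site of the other reactant. The forecaster pictured C5 as a nucleophilic carbon that should close onto C4. The forecaster judged the carbene reactant to be high in energy and the product to be well stabilised. It reasoned that the reaction should release much energy, so the transition state should be early and its forming bonds long.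

For the barrier, the forecaster thought of two costs. It reasoned that bending at C8 should cost energy. It reasoned that bringing C5 and C8 within reach of the two alkene carbons should cost energy too. The forecaster argued that the matched polarity of the partners would bring the barrier down. It expected gas-phase attraction between the partners to bring it down again. The forecaster concluded that the barrier should be low and positive.

For the lengths, the forecaster assumed that attack on a heterocumulene carbon would need a close approach at C6-C8. It expected a much greater distance for C4-C5.

The saddle point and the energies are the RGD1 data set's: electronic energies at B3LYP-D3/TZVP in the gas phase, each side as the set optimised it, each molecule on its own. The set assigned the saddle point to this reaction with a trained classifier and reports no path followed from it at a DFT level. Bond orders (Wiberg, IAO basis) and IAO charges are ours, at B3LYP-D3(BJ)/def2-SVP on the set's geometries.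

I take the geometry of the saddle point before anything else. The optimised structure has a C6-C8 distance of 2.18 Å at the transition state. On that contact: the forecast of 2.00 Å for C6-C8 is 0.18 Å shorter than the calculated value. Next I look at the other new bond and find a C4-C5 distance of 2.69 Å. The forecast of 2.75 Å for C4-C5 is 0.06 Å longer than the calculated value and counts as a hit.

How far has each bond come? In bond-order terms, C6-C8 has made 32% of its change in bond order, and C4-C5 has made 14% of its change in bond order. I note the mean as well: on average the two forming bonds stand at 23% of their change in bond order. As to where the saddle point sits, the blind forecast that the transition state would be early holds: the saddle point is early.

Now the energies. Across the whole step the calculation gives a -57.7 kcal/mol reaction energy. For the way back there is a reverse barrier of 61.6 kcal/mol above the product. In the forward direction I read a 3.9 kcal/mol barrier above the separate reactants. For this height, the blind forecast of 6.0 kcal/mol for the barrier lies 2.1 kcal/mol over the calculated value.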